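The ring of this step, to keep in my head: at the saddle point the reacting atoms form a ring of five, and the reaction as drawn is `C=CC[N+:4](=[CH2:5])[O-:9].C[C:2](C)=[CH2:7]>>C=CC[N:4]1[CH2:5][CH2:7][C:2](C)(C)[O:9]1`. Going round it: N4, C5, C7, C2, O9, and back to N4.

The left partner, `C=CC[N+:4](=[CH2:5])[O-:9]`, supplies three of those atoms in a row: C5, N4, O9. C5 is a methylene end double-bonded to N4, N4 carries the formal plus charge, and O9 carries the formal minus charge. N4 also bears an allyl group. That group has its own carbon-carbon double bond, and this bond stands unchanged in the product as drawn. The right partner, `[CH2:7]=[C:2](C)C`, supplies the other two atoms: C7 is a methylene end, C2 carries the two methyl groups, and a double bond joins them.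

Now across the arrow. The two methylene ends are joined: C5-C7 forms. O9 attaches to the carbon with the two methyl groups: O9-C2 forms. Two bonds form in the same step, one carbon-carbon and one carbon-oxygen. C5-N4 drops to a single bond, and C7-C2 drops to a single bond. N4 and O9 are bonded to each other on both sides of the arrow.

The formal charges on N4 and O9 are gone in the product, `C=CC[N:4]1[CH2:5][CH2:7][C:2](C)(C)[O:9]1`, a neutral molecule. Its new ring, read off the drawing, has five members: N4 is joined to O9, O9 to C2, C2 to C7, C7 to C5 and C5 to N4. Both methyl groups stay on C2, and the allyl group stays on N4, outside the ring. Every atom on the left appears on the right.

No structure was relaxed in a solvent: each number there rests on single points at the gas-phase geometries and is set against the gas phase; energies are electronic, at B3LYP-D3(BJ)/def2-SVP, the barrier counted from the complex of the two partners; 0.5 kcal/mol or less counts as about the same. The calculation finds a barrier of 14.6 kcal/mol in the gas phase. Acetonitrile raises the barrier by 1.1 kcal/mol in the conductor-like model and raises it by 0.7 kcal/mol in SMD. Toluene raises the barrier by 0.6 kcal/mol in the conductor-like model and raises it by 0.3 kcal/mol in SMD: the second counts as about the same as in the gas phase. Between the two solvents in the conductor-like model the barrier differs by 0.5 kcal/mol, which counts as about the same. By charge is meant the IAO charge. The labelled atoms as drawn are N4, C5 and O9 of the three-atom unit and C2 and C7 of the alkene; C5-C7 and O9-C2 form, while C5-N4 and C7-C2 each drop to a single bond. The labelled atoms bear 0.22 e less charge, whatever its sign, at the transition state than at the reactant end of the path. Of every 100 of the 7,221 steps computed alike whose labelled atoms bear over 0.10 e less charge, signs aside, at the transition state, acetonitrile in the conductor-like model lowers the barrier in 31, leaves it about the same in 37 and raises it in 32: this step is one of the 32 with the higher barrier; in SMD acetonitrile raises this step's barrier.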